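The ether `[CH2:4]=[CH:5][O:3][CH2:2][C:6](=[CH2:9])CC(C)C` carries its one branch, an isobutyl group, on C6, the central carbon of the allyl part. C6 is joined to C2, a methylene that is also bonded to O3, and by a double bond to C9, a terminal methylene. On the other side of O3 stands a vinyl group, C5 and C4, with no substituent at either carbon, and C4 is again a terminal methylene. The new carbon-carbon bond therefore joins two terminal methylene carbons, while the isobutyl group stays outside the reacting atoms, attached at C6.

Read from the drawing, C4-C9 forms and O3-C2 breaks. C5-O3 rises to a double bond, which turns the ether into the aldehyde `[CH2:2]=[C:6]([CH2:9][CH2:4][CH:5]=[O:3])CC(C)C`. C2-C6 rises to a double bond as well, C4-C5 drops to a single bond and C6-C9 drops to a single bond. The whole change is written `CC(C)C[C:6]([CH2:2][O:3][CH:5]=[CH2:4])=[CH2:9]>>CC(C)C[C:6](=[CH2:2])[CH2:9][CH2:4][CH:5]=[O:3]`. Two paths make and break exactly these bonds, and they differ by name alone: chair and boat, after the shape of the ring of six atoms, C2, O3, C5, C4, C9 and C6, at the transition state.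

The forecaster reasoned that the unsubstituted vinyl end would leave nothing to rescue a boat. The forecaster thought that the isobutyl group on C6 would not discriminate strongly between the two shapes. It argued, mistakenly, that the boat would impose eclipsing along the C2-C6 and C4-C5 edges, and that it would bring hydrogens on C2 and C4 into a flagpole contact; in such a boat the eclipsed edges are C4-C9 and O3-C2, and the flagpole positions are at C5 and C6. The forecaster reasoned that the chair would keep the two partly changed bonds staggered. The forecaster expected that the chair path would have the lower barrier, and it guessed a definite gap between the two.

For the energies, the level is ωB97M-V/def2-TZVP//B3LYP-D3(BJ)/def2-SVP in the gas phase and the energies are given in electronic energy, unless something else is named; a barrier is counted from the reactant at its lowest located minimum. The blind forecast that the chair path would have the lower barrier holds: the barrier in electronic energy above the reactant at its lowest located minimum at ωB97M-V/def2-TZVP//B3LYP-D3(BJ)/def2-SVP in the gas phase on the chair path, 33.5 kcal/mol, is lower than that on the boat path, 37.2 kcal/mol. On the size of the gap, the blind forecast of 5.0 kcal/mol for the gap by which the chair path would lie below the other, both barriers taken in electronic energy above the reactant at its lowest located minimum at ωB97M-V/def2-TZVP//B3LYP-D3(BJ)/def2-SVP in the gas phase, came out 1.3 kcal/mol too large, which counts as a hit.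

In the calculation, the barrier in electronic energy above the reactant at its lowest located minimum at ωB97M-V/def2-TZVP//B3LYP-D3(BJ)/def2-SVP in the gas phase of the boat path lies 3.7 kcal/mol above that of the chair path, and the chair path is favoured over the boat path, of the paths computed.

The two saddle points come next, and by bond order is meant the Wiberg bond order in the IAO basis, at B3LYP-D3(BJ)/def2-SVP. Where along the path do they stand? The transition state is central in both paths. Now the forming and the breaking bond, taken path by path: at the boat transition state, C4-C9 is less advanced than O3-C2, and at the chair transition state, C4-C9 is less advanced than O3-C2. Set side by side, the two paths are about the same in the mean share of their change in bond order that the two forming and breaking bonds have made, the share of its change in bond order that C4-C9 has made, the share of its change in bond order that O3-C2 has made and the synchronicity, all at the transition state.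

Both paths start from one reactant and end in one product. For the two sides of the reaction, the reaction energy in electronic energy between the separate, relaxed molecules of the two sides at ωB97M-V/def2-TZVP//B3LYP-D3(BJ)/def2-SVP in the gas phase on the chair path, -17.6 kcal/mol, and that on the boat path, -17.6 kcal/mol, are about the same. Last comes the pair of barriers from the geometry optimisations: the barrier in electronic energy above the reactant at its lowest located minimum at B3LYP-D3(BJ)/def2-SVP in the gas phase on the boat path, 31.9 kcal/mol, is higher than that on the chair path, 28.6 kcal/mol.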